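`C[C:7]1(C)[CH:1]=[C:5](c2cc(F)cc(F)c2)[CH:9]=[CH:3][S:6]1>>C[C:7](C)=[CH:1]/[C:5](c1cc(F)cc(F)c1)=[CH:9]\[CH:3]=[S:6]`

`C[C:7]1(C)[CH:1]=[C:5](c2ccoc2)[CH:9]=[CH:3][S:6]1>>C[C:7](C)=[CH:1]/[C:5](c1ccoc1)=[CH:9]\[CH:3]=[S:6]`

One class holds both reactions shown: taken from left to right as drawn, either one is a six-electron ring opening of a 2H-thiopyran, in which the bond from sulfur to the saturated ring carbon breaks, to an open-chain thiocarbonyl compound with a cis middle double bond.

The single change between the two reactions is the group on C5: the 3,5-difluorophenyl member carries a 3,5-difluorophenyl group there, and the 3-furyl member carries a 3-furyl group. Left-hand side, both members: a six-membered ring holding one sulfur, with two methyl groups on its saturated carbon. Going round the ring: S6, C7, C1, C5, C9, C3, then back to S6. C7 is the saturated carbon, and the drawing has double bonds at C1-C5 and C9-C3. Right-hand side, both members: an open chain running C7, C1, C5, C9, C3, S6, with the two methyl groups on C7 at one end and sulfur at the other. Gone on the right: S6-C7 breaks, and that opens the ring. C1-C5 drops to a single bond, and C9-C3 drops to a single bond. New on the right: C7-C1 rises to a double bond, C5-C9 rises to a double bond, and S6-C3 rises to a double bond. Now the group. On both sides of each reaction it sits directly on C5, an atom whose bonds change. C1-C5 and C5-C9 meet there. On the left-hand side, C5 stands opposite S6 across the ring. On both sides, C5 is two bonds from C7 through C1, and three bonds from S6 through C9 and C3.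

Lower means more negative or less positive, and a lower member is named only where the two differ by more than 1.0 kcal/mol; for both members the reaction energy is taken between the reactant and the product, each at its lowest located minimum, right-hand side less left-hand side; what is compared throughout is the reaction energy at B3LYP-D3(BJ)/def2-SVP in the gas phase; the four numbers rest on the structures optimised at B3LYP-D3(BJ)/def2-SVP, on which the harmonic frequencies are computed at the same level; free energy is meant at 298.15 K, with each molecule as an ideal gas at 1 atm. In electronic energy the reaction energy of the 3,5-difluorophenyl member is 13.2 kcal/mol and that of the 3-furyl member 11.6 kcal/mol; the difference comes to 1.6 kcal/mol, and the lower value belongs to the 3-furyl member. The 3,5-difluorophenyl member's reaction energy in free energy amounts to 10.7 kcal/mol, the 3-furyl member's to 9.2 kcal/mol; the 3-furyl member's reaction energy is the lower of the two, by 1.5 kcal/mol. The 3-furyl member's reaction energy less the 3,5-difluorophenyl member's equals the energy of an exchange on paper, in which the 3-furyl member's reaction runs forwards and the 3,5-difluorophenyl member's backwards. The step from electronic energy to free energy changes the reaction energy of the 3,5-difluorophenyl member by -2.5 kcal/mol and that of the 3-furyl member by -2.4 kcal/mol; that takes the difference from -1.6 kcal/mol to -1.5 kcal/mol: a change of 0.1 kcal/mol. The count for this class covers 222 pairs built from 205 reactions: a pair's difference changes by a median of 0.3 kcal/mol, against 2.8 kcal/mol for a reaction energy alone, both as sizes; in eight pairs out of ten the change is 0.6 kcal/mol or less; ranking is possible in electronic energy for 181 pairs: in free energy the ranking comes out the same in 171, opposite in none, too close to call in 10; that count includes this pair. Looking ahead to the next pair of this class, take the difference in free energy to be its value in electronic energy: within 0.6 kcal/mol of that value eight times out of ten; of the 181 ranked pairs the ranking survives in 171; one reaction energy alone shifts by 2.8 kcal/mol in the median, at least double the 0.3 kcal/mol of a difference; the accuracy of the harmonic treatment is not what these counts test. Held against that rule, this pair's difference changes by 0.1 kcal/mol, within the rule's 0.6 kcal/mol; and the 3-furyl member keeps the lower reaction energy from electronic energy to free energy.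

How often such an estimate holds was counted on some computed cases of the class; for further cases it may hold less often.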